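Question: for the addition of `CNN` to `C=C(C)N` giving `CCC(C)(N)NN`, what would one forecast from the structures alone for the barrier, for the two new bonds at the saddle point and for the position of the transition state, and what does the calculation give on each item?

On seeing the structures, the forecaster thought of a group transfer over a carbon-carbon double bond through a ring of four atoms. The labelled reaction is `C[C:5](N)=[CH2:8].N[NH:4][CH3:3]>>C[C:5](N)([CH2:8][CH3:3])[NH:4]N`. Read off the drawing, C3-C8 forms, N4-C5 forms and C3-N4 breaks, and C5-C8 drops to a single bond. The four reacting atoms C3, N4, C5 and C8 make up the ring, and the product side is one molecule.

The forecaster reasoned that a methyl carbon handed from nitrogen to carbon would be bonded to neither partner completely at the saddle point. It reasoned that the orbitals of the breaking and forming bonds could not all overlap well at once in a ring of this size. A very high barrier was therefore expected, above what polar additions or hydrogen transfers would need. The forecaster judged that the substituents would give no relief. In the forecaster's view the amino and methyl groups on the internal alkene carbon would not help an attack by nitrogen, and the methyl carbon was thought to be a poor leaving fragment. The forecaster assumed that the ring would govern the barrier, not the energy of reaction.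

On the geometry, the forecaster argued that alkyl transfers should have long carbon-carbon contacts, so the new carbon-carbon bond was expected to be long and weak. The new carbon-nitrogen bond was expected to be further along but also stretched. The forecaster pictured both new bonds as about equally incomplete and the double bond as disrupted, so the transition state should be central.

Now the calculation, geometry before energy. The saddle point shows 2.54 Å for C3-C8 and 1.57 Å for N4-C5 and 2.02 Å for C3-N4 at the transition state. On the two bonds at nitrogen: C3-N4 at the transition state, 2.02 Å, is longer than N4-C5, 1.57 Å. For what follows, the bond orders are of Wiberg's kind, in the IAO basis and the charges are IAO charges, at B3LYP-D3(BJ)/def2-SVP on the data set's geometries. On the two new bonds: the bond order of N4-C5 at the transition state, 0.80, is larger than that of C3-C8, 0.45. The breaking bond shows a C3-N4 bond order of 0.47 at the transition state, and the former double bond shows a C5-C8 bond order of 1.12. On the share of each bond's change: C3-C8 stands at 44% of its change in bond order, and N4-C5 stands at 83% of its change in bond order. The two new bonds are thus less evenly advanced than in the forecaster's picture of them as about equally incomplete. For the breaking bond, C3-N4 stands at 55% of its change in bond order. Over the ring, on average the three forming and breaking bonds stand at 60% of their change in bond order. The charges on the alkene carbons are 0.23 e on C5 and -0.55 e on C8. The methyl carbon and its nitrogen carry -0.35 e on C3 and -0.15 e on N4.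

The question of height comes next, and here energies are given in electronic energy at B3LYP-D3/TZVP in the gas phase, unless something else is named, and a barrier is counted from the separate reactants, each as the data set optimised it on its own. Bond orders and charges are ours, at B3LYP-D3(BJ)/def2-SVP on the geometries of the RGD1 data set; the energies are that set's own, at B3LYP-D3/TZVP; the set assigned the saddle point to this reaction with a trained classifier, and it reports no path followed from it at a DFT level. The calculation gives a barrier in electronic energy at B3LYP-D3/TZVP in the gas phase (above the separate reactants, each as the data set optimised it on its own) that comes to 77.4 kcal/mol. For the balance of the two sides it gives a reaction energy of -19.9 kcal/mol in electronic energy at B3LYP-D3/TZVP in the gas phase (between the molecules of the two sides, each as the data set optimised it on its own). For the back reaction it gives a reverse barrier in electronic energy at B3LYP-D3/TZVP in the gas phase (above the product as the data set optimised it on its own) that comes to 97.3 kcal/mol.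

The verdicts, item by item. On the barrier: the blind forecast of 62.0 kcal/mol for the barrier in electronic energy at B3LYP-D3/TZVP in the gas phase (above the separate reactants, each as the data set optimised it on its own) lies 15.4 kcal/mol under the calculated value. On the new carbon-carbon bond: the blind forecast of 2.20 Å for C3-C8 at the transition state is 0.34 Å shorter than the calculated value. On the new carbon-nitrogen bond: the forecast of 2.05 Å for N4-C5 is 0.48 Å longer than the calculated value. On the position of the saddle point: the blind forecast that the transition state would be central does not hold: the transition state is late.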